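`C/[N:7]=[N+:8](\C)[N-:1]C(=O)C(F)(F)F.COC(=O)[CH:9]=[CH2:4]>>COC(=O)[C@H:9]1[N:7](C)[N:8](C)[N:1](C(=O)C(F)(F)F)[CH2:4]1`

`C/[N:7]=[N+:8](\C)[N-:1]C(=O)C(F)(F)F.N#CC[CH:9]=[CH2:4]>>C[N:7]1[N:8](C)[N:1](C(=O)C(F)(F)F)[CH2:4][C@H:9]1CC#N`

Taken from left to right as drawn, the one reaction is a 1,3-dipolar cycloaddition of an azimine to an alkene and so is the other.

Single change between the two: the group on C9, methoxycarbonyl in the methoxycarbonyl member, cyanomethyl in the cyanomethyl member. Left-hand side, both members: the azimine, a chain of three nitrogens N7, N8, N1, with a methyl group on N7, a methyl group on N8 and a trifluoroacetyl group on N1. N7 and N8 share a double bond, N8 carries the formal plus charge and N1 the formal minus charge. Beside it stands the alkene, with C9 doubly bonded to the methylene end C4. Right-hand side, both members: one molecule, a five-membered ring running N7, N8, N1, C4, C9 and back to N7, with no formal charges left. Two bonds form: N7-C9 closes at one end of the nitrogen chain and N1-C4 closes at the other. N7-N8 drops to a single bond. C9-C4 drops to a single bond. No bonded pair of atoms comes apart; what is gone are the two double bonds and the charges. Now the group itself. In the methoxycarbonyl member the carbonyl carbon of the ester is bonded straight to C9, on the left-hand side an alkene carbon, on the right-hand side the ring carbon between N7 and C4. In the cyanomethyl member a methylene carbon is bonded to C9 on both sides, and the cyano group sits on that methylene, one atom away from C9.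

Reaction energies are ranked with their signs, the more negative being the lower, and not ranked at 1.0 kcal/mol or less apart; both reaction energies are defined alike: the difference between the separate, relaxed molecules of the two sides, with the left-hand side subtracted; the same structures, those optimised in the gas phase, are used in both media; only the medium changes; the reaction energies stay electronic and at B3LYP-D3(BJ)/def2-SVP.

The methoxycarbonyl member's reaction energy in the gas phase amounts to -43.7 kcal/mol, the cyanomethyl member's to -46.9 kcal/mol; the cyanomethyl member's reaction energy is the lower of the two, by 3.2 kcal/mol.

In a conductor-like polarizable continuum model of acetonitrile the methoxycarbonyl member shows a reaction energy of -36.4 kcal/mol, the cyanomethyl member one of -40.9 kcal/mol; the difference comes to 4.5 kcal/mol, and the lower value belongs to the cyanomethyl member.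

Subtracting the methoxycarbonyl member's reaction energy from the cyanomethyl member's gives the energy of a formal exchange: the cyanomethyl member's reaction forwards, the methoxycarbonyl member's backwards.

The methoxycarbonyl member's reaction energy shifts by +7.3 kcal/mol between the gas phase and the conductor-like model of acetonitrile; the cyanomethyl member's shifts by +6.0 kcal/mol; the difference was -3.2 kcal/mol and becomes -4.5 kcal/mol: a change of 1.3 kcal/mol.

The count for this class covers 289 pairs built from 214 reactions: the median sizes are 6.1 kcal/mol for the shift of a reaction energy and 1.0 kcal/mol for the change of a difference; in eight pairs out of ten the change stays at 1.7 kcal/mol or less; a lower member is named in the gas phase in 224 pairs; in the conductor-like model of acetonitrile that member stays lower in 193, gives way in 1, and the call is too close in 30; this pair is part of that count.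

For a pair of the class that was not counted, no correction is applied: the difference in the gas phase is taken over in the conductor-like model of acetonitrile, and eight times out of ten that misses by 1.7 kcal/mol or less; the lower member stays the lower in 193 of 224 pairs that can be ranked; the 1.0 kcal/mol of a difference compares with 6.1 kcal/mol for a reaction energy on its own: at least double; the accuracy of the continuum model is not what these counts test.

This pair: a change of 1.3 kcal/mol in the difference, within the 1.7 kcal/mol that covers eight pairs in ten; the ranking is the same both times: the cyanomethyl member lies lower in the gas phase and in the conductor-like model of acetonitrile.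

How often such an estimate holds was counted on some computed cases of the class; for further cases it may hold less often.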